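A: On first seeing `[H]/[N:5]=[CH:3]/OC[CH:9]=[O:2]` and `C1[O+]=[CH:3][NH:5][C-:9]1[OH:2]`, the forecaster thought of a ring closure tied to a hydrogen migration. As drawn, N5-C9 forms and a five-membered ring results. In the same step C9-H9 breaks and O2-H9 forms, and the aldehyde hydrogen ends on the oxygen.

B: And the product as drawn carries a negative formal charge on C9 and a positive one on the ring oxygen. What did the forecaster make of that?

A: The forecaster judged that such a charge-separated product should lie high above the reactant. It reasoned that moving a hydrogen from carbon to the neighbouring oxygen would be costly because the overlap was thought to be poor. It also reasoned that a neutral nitrogen attacking the aldehyde carbon would separate charge with nothing around to stabilise it. The forecaster expected a very high barrier for these reasons.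

B: And the look of the saddle point?

A: The forecaster reasoned that a strongly uphill step should have a late, product-like transition state. The new nitrogen-carbon bond was expected to be fairly short already. The migrating hydrogen was expected to sit closer to oxygen than to carbon, though still stretched.

B: Then start with geometry. Where does the ring-closing bond stand?

A: The optimised saddle point has N5-C9 measuring 1.44 Å at the transition state, against N5-C9 measuring 1.41 Å at the product end of the path. On that distance, the blind forecast of 1.70 Å for N5-C9 at the transition state is 0.26 Å longer than the calculated value.

B: And the hydrogen?

A: It is found with O2-H9 measuring 1.24 Å and C9-H9 measuring 1.23 Å. The forecast of 1.30 Å for O2-H9 is 0.06 Å longer than the calculated value and counts as a hit.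

B: Lengths are one measure. How far has each bond come electronically?

A: A convention to begin with: bond orders are Wiberg bond orders in the IAO basis and charges are IAO charges, at B3LYP-D3(BJ)/def2-SVP. By that measure N5-C9 has made 88% of its change in bond order at the transition state. For the hydrogen transfer, O2-H9 has made 31% of its change in bond order, and C9-H9 has made 41% of its change in bond order.

B: Is there a sequence between ring closure and the shift?

A: Along the path N5-C9 changes before O2-H9, and along the path N5-C9 changes before C9-H9. Still, the path has a single stage.

B: What happens to the charges on the migrating hydrogen and its destination?

A: The hydrogen goes from 0.09 e on H9 at the reactant end of the path to 0.32 e on H9 at the transition state. The oxygen goes from -0.37 e on O2 at the reactant end of the path to -0.67 e on O2 at the transition state.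

B: What does that give for the position of the saddle point overall?

A: On average the three forming and breaking bonds stand at 53% of their change in bond order. As to where it lies, the blind forecast that the transition state would be late does not hold: the transition state is central.

B: Now the energies. Under which convention?

A: For all of them, the level is ωB97M-V/def2-TZVP//B3LYP-D3(BJ)/def2-SVP in the gas phase and the energies are given in electronic energy, unless something else is named; a barrier is counted from the minimum at the reactant end of the path. The two minima are separated by a 50.4 kcal/mol reaction energy in electronic energy between the minima at the two ends of the path at ωB97M-V/def2-TZVP//B3LYP-D3(BJ)/def2-SVP in the gas phase.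

B: And the climb itself?

A: The calculation finds a barrier of 86.7 kcal/mol in electronic energy above the minimum at the reactant end of the path at ωB97M-V/def2-TZVP//B3LYP-D3(BJ)/def2-SVP in the gas phase. For this height, the blind forecast of 65.0 kcal/mol for the barrier in electronic energy above the minimum at the reactant end of the path at ωB97M-V/def2-TZVP//B3LYP-D3(BJ)/def2-SVP in the gas phase lies 21.7 kcal/mol under the calculated value.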